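`Fc1ccccc1[C@H:9]1[CH:2]=[CH:7][CH2:6][N:8]=[N:5]1>>Fc1ccccc1/[CH:9]=[CH:2]/[CH:7]=[CH2:6].[N:8]#[N:5]`

`C[C@H:9]1[CH:2]=[CH:7][CH2:6][N:8]=[N:5]1>>C/[CH:9]=[CH:2]/[CH:7]=[CH2:6].[N:8]#[N:5]`

Each of the two reactions drawn here, read from left to right, is a retro-Diels-Alder loss of dinitrogen from a 3,6-dihydropyridazine to a diene.

Both reactions start from the same six-membered ring, whose atoms run C9, C2, C7, C6, N8, N5 and back to C9. In this ring C2 and C7 are joined by a carbon-carbon double bond and N8 and N5 by a nitrogen-nitrogen double bond, while C6 is a methylene carbon attached to N8. The reacting bonds are shared as well: C9-N5 breaks and C6-N8 breaks, which releases the N8-N5 unit from the ring. No new bond appears between atoms that were apart in the reactant. Within the four-carbon chain left behind, C9-C2 rises to a double bond, C7-C6 rises to a double bond, and C2-C7 drops to a single bond; N8-N5 rises to a triple bond. The one group that differs stands on C9, an atom that loses a bond. In the 2-fluorophenyl member that group is a benzene ring with fluorine on the carbon next to the point of attachment; in the methyl member it is a methyl group. The products are dinitrogen and an open-chain diene, with C6 as its methylene end and the changed group on C9 at the opposite end.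

Which barrier is the lower is said only for gaps over 1.0 kcal/mol; the geometries come from the gas phase for both media; both members' barriers are counted from the reactant at its lowest located minimum; the barriers are given in electronic energy, all of them at B3LYP-D3(BJ)/def2-SVP. In the gas phase the barrier is 6.0 kcal/mol for the 2-fluorophenyl member and 8.4 kcal/mol for the methyl member; the 2-fluorophenyl member's is the lower by 2.4 kcal/mol. In a conductor-like polarizable continuum model of acetonitrile one finds a barrier of 7.0 kcal/mol for the 2-fluorophenyl member and of 10.3 kcal/mol for the methyl member: the 2-fluorophenyl member has the lower barrier, by 3.3 kcal/mol. From the gas phase to the conductor-like model of acetonitrile the 2-fluorophenyl member's barrier moves by +1.0 kcal/mol and the methyl member's by +1.9 kcal/mol; the gap, the methyl member's barrier less the 2-fluorophenyl member's, goes from +2.4 kcal/mol to +3.3 kcal/mol: a move of 0.9 kcal/mol. With 315 pairs of 253 reactions of this class counted, 1.9 kcal/mol is the median size of a barrier's move and 0.4 kcal/mol that of a gap's; eight of ten gaps move by 0.8 kcal/mol or less; counted over the 144 pairs whose gap is called in the gas phase: the same order in the conductor-like model of acetonitrile in 124, the other order in 1, too close to call in 19; this pair is among those counted. As for a further pair of this class, what the gap is in the gas phase serves as the estimate in the conductor-like model of acetonitrile, and eight of ten stay within 0.8 kcal/mol of that; a single barrier is another matter: its median move, 1.9 kcal/mol, is at least twice the gap's, 0.4 kcal/mol; these numbers are on the change of medium alone, not on how true the continuum model is. The gap of this pair moves by 0.9 kcal/mol, which lies beyond the 0.8 kcal/mol that covers eight cases of ten; the order of the two holds, with the 2-fluorophenyl member the lower in the gas phase as in the conductor-like model of acetonitrile.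

How often such an estimate holds was counted on some computed cases of the class; for further cases it may hold less often.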